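In `[CH2:4]=[CH:7][CH:9]=[O:8]` the oxygen O8 is double-bonded to C9, C9 is joined to C7, and C7 carries the methylene end C4 through a second double bond. In `Clc1ccc([CH:1]=[CH2:6])cc1` the chlorophenyl ring stands on C1, and C6 is the methylene end of the alkene. C4 and O8 are the two ends of a four-atom chain, and C1 and C6 are the two atoms that can bridge them. Two bonds form, and the fork lies in which end goes where. In `[CH2:4]=[CH:7][CH:9]=[O:8].Clc1ccc([CH:1]=[CH2:6])cc1>>Clc1ccc([C@H:1]2[CH2:4][CH:7]=[CH:9][O:8][CH2:6]2)cc1` the new bonds are C4-C1 and O8-C6, and the substituted carbon lands at the beta-carbon C4. In `[CH2:4]=[CH:7][CH:9]=[O:8].Clc1ccc([CH:1]=[CH2:6])cc1>>Clc1ccc([C@H:1]2[O:8][CH:9]=[CH:7][CH2:4][CH2:6]2)cc1` the new bonds are C4-C6 and O8-C1, and the substituted carbon lands at oxygen. Each connection comes in an exo and an endo form, four paths in all. In every one the reacting atoms form a ring of six atoms at the transition state. Along each path C7-C9 rises to a double bond, and C4-C7, C9-O8 and C1-C6 each drops to a single bond.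

The forecaster reasoned that the electron demand would be inverted, with the aldehyde as the electron-poor partner and the alkene as the electron-rich one. It reasoned that C4 would be the most electrophilic site and C6 the most nucleophilic one. The forecaster expected that C4-C6 would form most strongly, and that positive charge would then gather at C1 beside the ring, to be captured by O8. The forecaster argued that the opposite connection would place the charge on an unstabilised carbon. The forecaster expected that both paths with the substituted carbon at oxygen would have lower barriers than both paths with it at the beta-carbon. Within each pair the endo approach should lie a little below the exo one, since the pi system of the ring would overlap with the developing pi system. The forecaster judged that this difference would be small beside the gap between the two connections.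

What follows is electronic energy at ωB97M-V/def2-TZVP on geometries from B3LYP-D3(BJ)/def2-SVP in the gas phase, with each barrier counted from the separated molecules, wherever nothing else is named. On the four barriers, the blind forecast that the barriers would rise in the order the endo substituted carbon at oxygen path, the exo substituted carbon at oxygen path, the endo substituted carbon at beta-carbon path and the exo substituted carbon at beta-carbon path holds: in rising order of the barrier in electronic energy above the separated molecules at ωB97M-V/def2-TZVP//B3LYP-D3(BJ)/def2-SVP in the gas phase: the endo substituted carbon at oxygen path, 20.4 kcal/mol; the exo substituted carbon at oxygen path, 22.1 kcal/mol; the endo substituted carbon at beta-carbon path, 24.4 kcal/mol; the exo substituted carbon at beta-carbon path, 26.3 kcal/mol. The endo substituted carbon at oxygen path is favoured over the exo substituted carbon at oxygen path, of the paths computed. Within that pair, the barrier in electronic energy above the separated molecules at ωB97M-V/def2-TZVP//B3LYP-D3(BJ)/def2-SVP in the gas phase of the endo substituted carbon at oxygen path lies 1.7 kcal/mol below that of the exo substituted carbon at oxygen path. For the two endo paths, the barrier in electronic energy above the separated molecules at ωB97M-V/def2-TZVP//B3LYP-D3(BJ)/def2-SVP in the gas phase of the endo substituted carbon at oxygen path lies 4.0 kcal/mol below that of the endo substituted carbon at beta-carbon path. The series spans a range of 5.9 kcal/mol between the lowest and the highest value of the barrier in electronic energy above the separated molecules at ωB97M-V/def2-TZVP//B3LYP-D3(BJ)/def2-SVP in the gas phase in the series.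

What separates the four transition states can be read from the forming bonds. Bond orders are Wiberg bond orders in the IAO basis, at B3LYP-D3(BJ)/def2-SVP. The calculation locates C4-C6 at 1.95 Å and O8-C1 at 2.38 Å at the transition state of the exo substituted carbon at oxygen path. At the transition state of the exo substituted carbon at oxygen path, C4-C6 is further along than O8-C1. There, the two forming bonds have made 36% of their change in bond order on average at the transition state of the exo substituted carbon at oxygen path, and the transition state of the exo substituted carbon at oxygen path is early. The endo counterpart has C4-C6 at 1.91 Å and O8-C1 at 2.56 Å at the transition state of the endo substituted carbon at oxygen path. At the transition state of the endo substituted carbon at oxygen path, O8-C1 is less advanced than C4-C6. In this structure, the two forming bonds have made 35% of their change in bond order on average at the transition state of the endo substituted carbon at oxygen path, and the transition state of the endo substituted carbon at oxygen path is early.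

The paths that join C4 to C1 come next. The optimised structures show C4-C1 at 2.12 Å and O8-C6 at 2.00 Å at the transition state of the exo substituted carbon at beta-carbon path, and C4-C1 at 2.12 Å and O8-C6 at 2.00 Å at the transition state of the endo substituted carbon at beta-carbon path. At the transition state of the exo substituted carbon at beta-carbon path, C4-C1 and O8-C6 are about equally far along, and C4-C1 and O8-C6 are about equally far along at the transition state of the endo substituted carbon at beta-carbon path. For these two, the two forming bonds have made 42% of their change in bond order on average at the transition state of the exo substituted carbon at beta-carbon path, and the two forming bonds have made 42% of their change in bond order on average at the transition state of the endo substituted carbon at beta-carbon path. The transition state of the exo substituted carbon at beta-carbon path is central, and the transition state of the endo substituted carbon at beta-carbon path is central. Across the series, in rising order of the synchronicity at the transition state: the endo substituted carbon at oxygen path, 0.41; the exo substituted carbon at oxygen path, 0.55; the exo substituted carbon at beta-carbon path, 0.98, and the endo substituted carbon at beta-carbon path, 0.99, about the same.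

Does the share of bond change at the transition state go along with the barrier?

Among the four paths, in every pair that differs in both, the lower barrier in electronic energy above the separated molecules at ωB97M-V/def2-TZVP//B3LYP-D3(BJ)/def2-SVP in the gas phase goes with the smaller mean share of their change in bond order that the two forming bonds have made at the transition state; in two further pairs the barrier differs though that share does not.

Now the reaction energies. For the four products, in rising order of the reaction energy in electronic energy between the separate, relaxed molecules of the two sides at ωB97M-V/def2-TZVP//B3LYP-D3(BJ)/def2-SVP in the gas phase: the endo substituted carbon at oxygen path, -30.8 kcal/mol, and the exo substituted carbon at oxygen path, -30.8 kcal/mol, about the same; the endo substituted carbon at beta-carbon path, -29.4 kcal/mol, and the exo substituted carbon at beta-carbon path, -29.4 kcal/mol, about the same.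

Does the reaction energy go along with the barrier?

Among the four paths, in every pair that differs in both, the lower barrier in electronic energy above the separated molecules at ωB97M-V/def2-TZVP//B3LYP-D3(BJ)/def2-SVP in the gas phase goes with the lower reaction energy between the separate, relaxed molecules of the two sides; in two further pairs the barrier differs though the reaction energy does not.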